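Question: how high is the barrier, and what does the transition state look like, when the formyl carbon-hydrogen bond of `N[CH:2]=O` adds across `[H]/[N:4]=[CH:8]/[CH:6]=[C:1]=C` to give `C=C(/C=C\N)C(N)=O`?

The forecaster could see the drawn structures, the list of bonds that change, the level of theory and the medium; no computed energy, length or bond order was available to it. Partner A is `N[CH:2]=O`, which bears C2 and H2, and partner B is `[H]/[N:4]=[CH:8]/[CH:6]=[C:1]=C`, which bears C1, N4, C6 and C8. From the drawing alone, C2-C1 forms, N4-H2 forms and C2-H2 breaks. The reacting atoms H2, C2, C1, C6, C8 and N4 close a ring of six atoms at the transition state.

The forecaster reasoned that the formyl carbon-hydrogen bond is strong and that cleaving it would be the main cost of the step. It thought that the central carbon of the allene would accept a new bond readily, and that the imine nitrogen would be a good acceptor for the hydrogen. The forecaster argued that the conjugated product should make the step release energy, which should pull the transition state toward the reactant side. It reasoned that the strong bond to be broken would work against this pull, so it guessed a central transition state. The forming carbon-carbon bond was expected to stand beyond its product length, and the breaking bond to hydrogen was expected to be stretched moderately. The forecaster judged that the barrier should follow from weighing the cost of the broken bond against the gain in conjugation and the reactivity of the allene.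

Now the geometry of the saddle point. For the new carbon-carbon bond the optimised structure has a C2-C1 distance of 2.34 Å at the transition state, against a C2-C1 distance of 1.51 Å at the product end of the path. The blind forecast of 2.15 Å for C2-C1 at the transition state is 0.19 Å shorter than the calculated value. The bond to hydrogen that is given up starts from a C2-H2 distance of 1.12 Å at the reactant end of the path, and the saddle point shows a C2-H2 distance of 1.41 Å at the transition state. On this length, the forecast of 1.35 Å for C2-H2 is 0.06 Å shorter than the calculated value and counts as a hit. The hydrogen is then found with an N4-H2 distance of 1.28 Å.

The energy comes next, and its convention must be fixed: energies are given in electronic energy at ωB97M-V/def2-TZVP//B3LYP-D3(BJ)/def2-SVP in the gas phase, unless something else is named, and a barrier is counted from the complex of the two partners. The calculation finds a 41.1 kcal/mol barrier in electronic energy above the complex of the two partners at ωB97M-V/def2-TZVP//B3LYP-D3(BJ)/def2-SVP in the gas phase. The blind forecast of 30.0 kcal/mol for the barrier in electronic energy above the complex of the two partners at ωB97M-V/def2-TZVP//B3LYP-D3(BJ)/def2-SVP in the gas phase lies 11.1 kcal/mol under the calculated value.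

What remains is where the saddle point lies along the way. For this, the charges are IAO charges and the bond orders are of Wiberg's kind, in the IAO basis, at B3LYP-D3(BJ)/def2-SVP. Bond by bond, C2-C1 stands at 23% of its change in bond order at the transition state, while N4-H2 stands at 53% of its change in bond order and C2-H2 stands at 54% of its change in bond order. On average the three forming and breaking bonds stand at 43% of their change in bond order. As to its position, the blind forecast that the transition state would be central holds: the saddle point is central.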